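`C[C:4]#[N+:6][O-:8].c1cncc([CH:9]=[CH2:2])c1>>C[C:4]1=[N:6][O:8][C@H:9](c2cccnc2)[CH2:2]1`

`Fc1ccc([C:4]#[N+:6][O-:8])cc1.c1cncc([CH:9]=[CH2:2])c1>>Fc1ccc([C:4]2=[N:6][O:8][C@@H:9](c3cccnc3)[CH2:2]2)cc1`

One class holds both reactions shown: taken from left to right as drawn, either one is a 1,3-dipolar cycloaddition of a nitrile oxide to an alkene.

Both reactions use the same alkene, a pyridine ring carrying a vinyl group, and the same three-atom unit of C4, N6 and O8. In the methyl member and in the 4-fluorophenyl member alike, the left-hand side is two separate molecules. One is a nitrile oxide, with C4 triple-bonded to N6, a positive formal charge on N6 and a negative one on O8. The other is the alkene, with C9 bearing the pyridine ring and double-bonded to the methylene end C2. The right-hand side is one molecule with a five-membered ring made of C4, N6, O8, C9 and C2. Two bonds are new there: C4-C2 forms, and O8-C9 forms. C2-C9 drops to a single bond. C4-N6 is a double bond on the right-hand side, and the two formal charges are gone.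

The one group that is changed is the group on C4: a methyl group in the methyl member, a 4-fluorophenyl group in the 4-fluorophenyl member. It is on C4 on both sides of each reaction, and C4 is an atom whose bonds change. In the 4-fluorophenyl member, one ring carbon is bonded to C4, and the fluorine is on the ring carbon opposite that one, away from the atoms whose bonds change.

Both reaction energies are defined alike: the difference between the separate, relaxed molecules of the two sides, with the left-hand side subtracted; a difference of 1.0 kcal/mol or less is too close to call; above that, the lower reaction energy is the more negative or less positive one; the four numbers rest on the structures optimised at B3LYP-D3(BJ)/def2-SVP; gas phase and electronic energy are common to the four reaction energies.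

At B3LYP/def2-SVP, -34.9 kcal/mol is computed as the reaction energy of the methyl member, -35.0 kcal/mol as that of the 4-fluorophenyl member; the two differ by 0.1 kcal/mol: too close to call.

The reaction energies at B3LYP-D3(BJ)/def2-SVP are -40.8 kcal/mol (the methyl member) and -42.1 kcal/mol (the 4-fluorophenyl member): the 4-fluorophenyl member is lower in reaction energy by 1.3 kcal/mol.

The difference, the 4-fluorophenyl member's reaction energy less the methyl member's, is itself a reaction energy: that of a formal exchange, the 4-fluorophenyl member's reaction run forwards and the methyl member's run backwards.

The methyl member's reaction energy shifts by -5.9 kcal/mol between B3LYP/def2-SVP and B3LYP-D3(BJ)/def2-SVP; the 4-fluorophenyl member's shifts by -7.1 kcal/mol; with its sign, the difference is -0.1 kcal/mol before and -1.3 kcal/mol after the change, 1.2 kcal/mol apart.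

In this class, where 865 pairs of 961 reactions are counted, a reaction energy shifts by 7.4 kcal/mol in the median, a difference by 0.6 kcal/mol (sizes only); eight in ten differences change by 1.3 kcal/mol at most; a lower member can be named at B3LYP/def2-SVP in 597 pairs: at B3LYP-D3(BJ)/def2-SVP the same member is lower in 528, the other in 8, and the call is too close in 61; this pair is one of the pairs counted for the class.

For one more pair from the class, the difference at B3LYP/def2-SVP serves as the estimate at B3LYP-D3(BJ)/def2-SVP, to within 1.3 kcal/mol eight times out of ten; the ranking is kept in 528 of 597 ranked pairs; one reaction energy alone shifts by 7.4 kcal/mol in the median, at least double the 0.6 kcal/mol of a difference; the accuracy of either level is not what these counts test.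

This pair's own difference changes by 1.2 kcal/mol between the two settings, within the rule's 1.3 kcal/mol; the call is too close at B3LYP/def2-SVP; at B3LYP-D3(BJ)/def2-SVP the lower reaction energy belongs to the 4-fluorophenyl member.

How often such an estimate holds was counted on some computed cases of the class; for further cases it may hold less often.

On the same geometries the more reliable ωB97M-V/def2-TZVP gives reaction energies of -48.3 kcal/mol for the methyl member and -49.6 kcal/mol for the 4-fluorophenyl member.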